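`COC(=O)c1ccc([S@@:1](=[O:3])[C@@H:8](C)[CH3:9])cc1`

Notes to self on this step. On the left, S1 bears an aromatic ring, O3 through a drawn double bond, and C8; C8 carries its own hydrogen, a methyl group and C9, and C9 is a second methyl group, with H9 as the one hydrogen of its three that moves. The whole reaction as drawn: `COC(=O)c1ccc([S@@:1](=[O:3])[C@@H:8](C)[CH3:9])cc1>>COC(=O)c1ccc([S:1][OH:3])cc1.C[CH:8]=[CH2:9]`. The step drawn here, read from left to right, is a sulfoxide syn elimination.

The left side is one molecule, `COC(=O)c1ccc([S@@](=O)C(C)C)cc1`: a benzene ring with the sulfur on one carbon and a methyl ester on the carbon opposite, plus an isopropyl group on S1. S1 is drawn as a stereocentre there. The right side is two molecules. One is `COC(=O)c1ccc([S:1][OH:3])cc1`, a sulfenic acid: S1 has two neighbours, the ring carbon and O3, the sulfur-oxygen bond is drawn single, and O3 carries the former H9. The other is propene, `C[CH:8]=[CH2:9]`, built from C8, C9 and the methyl group on C8.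

On the product side one new bond appears, H9-O3. Two bonds are gone, C9-H9 and C8-S1. H9 passes from C9 to O3. C8-C9, drawn single on the left, rises to a double bond. C9 ends as a methylene end with two hydrogens, and C8 ends with one hydrogen and the methyl group.

Electronic energies in the gas phase are used throughout; one set of geometries, optimised at B3LYP-D3(BJ)/def2-SVP, serves both levels; reaction energies are differences between the separate, relaxed molecules of the two sides. This step's reaction energy reads 4.9 kcal/mol at B3LYP/def2-SVP and 12.7 kcal/mol at B3LYP-D3(BJ)/def2-SVP, a shift of +7.8 kcal/mol. In this class, with 87 steps counted, the shift has its median at +7.5 kcal/mol; +6.2 kcal/mol to +11.4 kcal/mol holds eight of ten; this step, one of those counted, lies inside that span. For a further step in this class, add 7.5 kcal/mol to the value at B3LYP/def2-SVP, and the result estimates that step's reaction energy at B3LYP-D3(BJ)/def2-SVP, usually to within 3.9 kcal/mol (how far that span reaches from its median); the margin is on the shift between the two levels alone, not on how accurate either level is. On this step: 4.9 kcal/mol plus 7.5 kcal/mol gives 12.4 kcal/mol; at B3LYP-D3(BJ)/def2-SVP the calculation gives 12.7 kcal/mol, a gap of 0.3 kcal/mol, inside the margin.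

How often such an estimate holds was counted on some computed cases of the class; for further cases it may hold less often.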